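In `CC(=O)c1cccc([C:5]#[N+:7][S-:8])c1.N#C[C:4]#[C:6]C#N>>CC(=O)c1cccc(-[c:5]2[n:7][s:8][c:6](C#N)[c:4]2C#N)c1` the bonds to be made are C5-C4 and S8-C6, and the bonds that change their order are C5-N7 and C4-C6. As drawn, from left to right, this step is a 1,3-dipolar cycloaddition of a nitrile sulfide to an alkyne.

What is the first molecule? `CC(=O)c1cccc([C:5]#[N+:7][S-:8])c1` is the nitrile sulfide, a chain of three atoms: C5 is triple-bonded to N7, and N7 is singly bonded to S8. The formal charges are plus on N7 and minus on S8. C5 bears a benzene ring, and that ring carries an acetyl group meta to C5. The bonds of the benzene ring and of the acetyl group stay as drawn throughout this step.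

What does the second molecule bring? `N#C[C:4]#[C:6]C#N` is the alkyne, a chain of four carbons capped by a nitrogen at each end. C4 is triple-bonded to C6, and each of the two bears one cyano group. As drawn the molecule is symmetric, and only the labels tell C4 from C6. Both cyano groups stay intact.

Which atoms meet? The two ends of the three-atom chain, C5 and S8, meet the two alkyne carbons: C5 bonds to C4, and S8 bonds to C6. N7, the middle atom of the chain, takes on no new partner.

What is new in the product? `CC(=O)c1cccc(-[c:5]2[n:7][s:8][c:6](C#N)[c:4]2C#N)c1` holds a new five-membered ring, an isothiazole. In it C5 bears the benzene ring, C4 and C6 each bear their cyano group, and C5-N7 and C4-C6, both triple bonds in the reactants, are now ring bonds.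

Both barriers are electronic energies in the gas phase, counted from the complex of the two partners, on geometries from B3LYP-D3(BJ)/def2-SVP. The two molecules first bind to a complex that lies 9.1 kcal/mol below them at B3LYP-D3(BJ)/def2-SVP; from the separated molecules the saddle point stands at 0.2 kcal/mol: the barriers here count from the complex, where the climb starts. One caution: in a basis of this size each partner borrows the other's basis functions once the two are close, which lowers the complex and the transition state by a few kcal/mol against the separated molecules (basis-set superposition).

9.3 kcal/mol at B3LYP-D3(BJ)/def2-SVP, 8.9 kcal/mol at ωB97M-V/def2-TZVP: this step's barrier moves by -0.4 kcal/mol between the two. Among the 363 steps of its class computed alike the median move is +2.1 kcal/mol; between +0.8 kcal/mol and +3.1 kcal/mol lie eight of ten: this step lies under the lower end of that span. The barrier at B3LYP-D3(BJ)/def2-SVP with the class's median added came within 1.3 kcal/mol of the barrier at ωB97M-V/def2-TZVP in eight of ten or more of these steps: allow for as much on a next step of the class. For this step the sum did not come within the allowance: 11.4 kcal/mol, 2.5 kcal/mol from its barrier at ωB97M-V/def2-TZVP; with nothing added the two barriers lie 0.4 kcal/mol apart; this step is one of the 363 steps counted.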